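Here is today's case, and I want your eyes on the structures: `[CH2:7]=[NH+:1][CH2-:8].CCOC(=O)[CH:9]=[C:6](C)C>>CCOC(=O)[C@@H:9]1[CH2:7][NH:1][CH2:8][C:6]1(C)C`. The forecaster thought that the three-atom dipole on the left would add across the double bond of the ester and close a five-membered ring. The step drawn here, read from left to right, is a 1,3-dipolar cycloaddition of an azomethine ylide to an alkene. Partner A is `[CH2:7]=[NH+:1][CH2-:8]`, which bears N1, C7 and C8, and partner B is `CCOC(=O)[CH:9]=[C:6](C)C`, which bears C6 and C9. Read the labels with me. Two new bonds form, C7-C9 and C8-C6. C9 carries the ester group, and C6 carries two methyl groups.

What would you say about the barrier from this alone? The forecaster judged partner A to be a very nucleophilic species because its end carbons bear no stabilizing groups. It reasoned that the ester would make partner B electron-poor. The forecaster concluded that the pairing should be strongly matched, with a small intrinsic barrier. It expected the two methyl groups on C6 to work against this. They would turn C6 into a quaternary centre, and that should push the barrier up.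

And the look of the transition state? The forecaster reasoned that so reactive a dipole and so exothermic a step should give an early transition state, with both forming bonds still long. Which bond would be the shorter one? On electronic grounds the dipole would prefer to bond to C6, away from the ester. The forecaster thought that the methyl groups would keep C8 back. It therefore expected C7-C9 to be the shorter forming bond and C8-C6 the longer one.

Now to the energies: unless something else is named, barriers are counted from the separated molecules and given in electronic energy, in the gas phase, at ωB97M-V/def2-TZVP//B3LYP-D3(BJ)/def2-SVP. The path computed for this step runs through the exo saddle point, though the endo one is lower in energy. The calculation finds a saddle point with a single imaginary frequency of 202i cm-1. How high is the climb? You start with a barrier of 2.2 kcal/mol at ωB97M-V/def2-TZVP//B3LYP-D3(BJ)/def2-SVP in the gas phase, in electronic energy, above the complex of the two partners. For the step as a whole you then have a barrier of -2.5 kcal/mol at ωB97M-V/def2-TZVP//B3LYP-D3(BJ)/def2-SVP in the gas phase, in electronic energy, above the separated molecules. The blind forecast of 10.0 kcal/mol for the barrier in electronic energy above the separated molecules at ωB97M-V/def2-TZVP//B3LYP-D3(BJ)/def2-SVP in the gas phase lies 12.5 kcal/mol over the calculated value. The minus sign means that the saddle point lies below the separated molecules, which first bind to a complex 4.7 kcal/mol below them. The whole step comes out with a reaction energy of -70.7 kcal/mol at ωB97M-V/def2-TZVP//B3LYP-D3(BJ)/def2-SVP in the gas phase, in electronic energy, between the separate, relaxed molecules of the two sides.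

Next, look at the orbitals of the two partners. The calculation places the HOMO of partner A at -4.3 eV at B3LYP-D3(BJ)/def2-SVP and the LUMO of partner B at -1.1 eV at B3LYP-D3(BJ)/def2-SVP. Two pairings are open to them, and the gap from the HOMO of partner B to the LUMO of partner A at B3LYP-D3(BJ)/def2-SVP, 7.2 eV, is larger than the gap from the HOMO of partner A to the LUMO of partner B at B3LYP-D3(BJ)/def2-SVP, 3.2 eV.

Now the bonds themselves. The optimised structure has a C7-C9 distance of 2.72 Å at the transition state. The forecast of 2.25 Å for C7-C9 is 0.47 Å shorter than the calculated value. And the other forming bond? At the saddle point you find a C8-C6 distance of 2.43 Å. The forecast of 2.50 Å for C8-C6 is 0.07 Å longer than the calculated value and counts as a hit. But the forecast that C7-C9 would be the shorter forming bond does not hold: C8-C6 is the shorter one. Compare the ring at the other end of the path, with a C7-C9 distance of 1.56 Å at the product end of the path and a C8-C6 distance of 1.55 Å.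

Distances are one measure, and electrons give you another. For what comes now, by bond order is meant the Wiberg bond order in the IAO basis, by charge the IAO charge, at B3LYP-D3(BJ)/def2-SVP. Which way does charge move between the partners? Partner A has given up 0.19 e of charge at the transition state, and partner B has taken up 0.19 e of charge at the transition state. The new bonds show a C7-C9 bond order of 0.15 at the transition state and a C8-C6 bond order of 0.24. Among the bonds already in place, the saddle point has a C7-N1 bond order of 1.40, a C9-C6 bond order of 1.57 and an N1-C8 bond order of 1.33.

How far along is all this? C7-C9 has made 13% of its change in bond order, and C8-C6 has made 21% of its change in bond order. The two forming bonds have made 17% of their change in bond order on average. The blind forecast that the transition state would be early holds: the saddle point is early.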